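I begin at the reactant end of the path, with the reaction as drawn: `O=C1CC[N+:7](=[CH2:1])[N-:8]1.CCC[CH:4]=[CH2:9]>>CCC[C@@H:4]1[CH2:1][N:7]2CCC(=O)[N:8]2[CH2:9]1`. As drawn, from left to right, this step is a 1,3-dipolar cycloaddition of an azomethine imine to an alkene.

I read the left partner. It is `O=C1CC[N+:7](=[CH2:1])[N-:8]1`, a five-membered ring that holds a carbonyl group, two methylene groups and two nitrogens. N7 carries the positive charge and a double bond out of the ring to the methylene carbon C1. N8 carries the negative charge and is bonded to both N7 and the carbonyl carbon. So the reacting ends of this partner are C1 and N8.

Now the right partner, `CCC[CH:4]=[CH2:9]`. Its double bond joins C4 and C9. C4 carries the propyl group and C9 is the terminal methylene carbon.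

Next I match the ends against the product, `CCC[C@@H:4]1[CH2:1][N:7]2CCC(=O)[N:8]2[CH2:9]1`. C1 is bonded to C4 there, and N8 is bonded to C9. So two bonds form: C1-C4 and N8-C9. I commit to that map. C1-N7 drops to a single bond. C4-C9 drops to a single bond. The drawn charges on N7 and N8 are gone. A new ring runs through C1, C4, C9, N8 and N7. The propyl group stays on C4, and C4 is a stereocentre in the drawing. The product holds two five-membered rings.

That settles the structures. I turn to the energies. Here the level is B3LYP-D3(BJ)/def2-SVP in the gas phase, energies are told in electronic energy and a barrier is measured from the complex of the two partners, save where something else is named. Charges are IAO charges and bond orders are Wiberg bond orders in the IAO basis.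

I watch two pairs of atoms along the path: C1 with C4, and N8 with C9. 3% of the way along the stretch of the path in which the bonds change, the electronic energy at B3LYP-D3(BJ)/def2-SVP in the gas phase lies 6.2 kcal/mol above the complex of the two partners; C1-C4 measures 2.79 Å (bond order 0.06), N8-C9 measures 2.67 Å (0.05).

Where does the transition state lie? The transition state comes at 47% of the stretch of the path in which the bonds change.

How far have the bond changes come at that saddle point? Judged by how far the bond changes have come at the transition state, 35% on average (under 40% early, over 60% late), the transition state is early; the per cent of the stretch says where it lies on the way, which is another measure. The transition state on this path has the exo shape, with propyl as the reference group.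

How high is the barrier? The calculation gives a barrier that comes to 13.9 kcal/mol above the complex of the two partners, in electronic energy at B3LYP-D3(BJ)/def2-SVP in the gas phase. Beside it stands a barrier that comes to 16.7 kcal/mol above the complex of the two partners, in electronic energy at ωB97M-V/def2-TZVP//B3LYP-D3(BJ)/def2-SVP in the gas phase.

I note the form of the path as a plain statement. Along the path the bonds change in one stage.

I go on past the saddle point and return to C1-C4 and N8-C9. 97% of the way along the stretch of the path in which the bonds change, the electronic energy at B3LYP-D3(BJ)/def2-SVP in the gas phase lies 19.0 kcal/mol below the complex of the two partners; C1-C4 measures 1.58 Å (bond order 0.95), N8-C9 measures 1.62 Å (0.89).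

At 97% of that stretch the path is not yet at its end: the energy there lies 16.1 kcal/mol above the minimum at the product end of the path. The calculation finds a reaction energy that comes to -35.1 kcal/mol between the minima at the two ends of the path, in electronic energy at B3LYP-D3(BJ)/def2-SVP in the gas phase.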